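`O=c1o[cH:9][cH:2][cH:8][c:3]1F.CC(C)(C)[C:7]#[CH:1]>>CC(C)(C)[C:7]1=[CH:1][C@@H:9]2OC(=O)[C@@:3]1(F)[CH:8]=[CH:2]2`

`O=c1o[cH:9][cH:2][cH:8][c:3]1F.C[Si](C)(C)[C:7]#[CH:1]>>C[Si](C)(C)[C:7]1=[CH:1][C@H:9]2OC(=O)[C@:3]1(F)[CH:8]=[CH:2]2`

The pair shown is made of two reactions of a single class: from left to right as drawn, a Diels-Alder reaction of a 2-pyrone with an alkyne each time.

In the tert-butyl member and in the trimethylsilyl member alike, the left-hand side holds the same fluorinated pyrone, a six-membered ring of the ring oxygen, the carbonyl carbon, C3 with its fluorine, C8, C2 and C9, and beside it a terminal alkyne, C7-C1, with a hydrogen on C1. The right-hand side of each is one bridged molecule. It has two new bonds, C3-C7 and C9-C1, and no bond breaks outright. C2-C9 and C3-C8 are double bonds in the ring as drawn on the left-hand side; each drops to a single bond. C8-C2 rises to a double bond. C7-C1, a triple bond on the left-hand side, is a double bond on the right-hand side. C3 and C9 are the bridgeheads of the right-hand side, linked by three bridges: C7-C1, C8-C2 and the ester unit of ring oxygen and carbonyl carbon. The one group that changes is the substituent on C7: a tert-butyl group in the tert-butyl member, a trimethylsilyl group in the trimethylsilyl member, joined through its central carbon in the one and through silicon in the other. On each side it stands directly on C7, an atom whose bonds change; on the right-hand side that atom is bonded to C3 and to C1.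

Two reaction energies within 1.0 kcal/mol of each other are too close to call; otherwise the more negative one is named as the lower; right-hand side less left-hand side, taken between the separate, relaxed molecules of the two sides: that is either member's reaction energy; the four reaction energies are electronic energies, computed at B3LYP-D3(BJ)/def2-SVP; structures are not part of the comparison: reactants and products are the gas-phase ones in both media.

In the gas phase the reaction energy of the tert-butyl member is -39.2 kcal/mol and that of the trimethylsilyl member -36.2 kcal/mol: the tert-butyl member is lower in reaction energy by 3.0 kcal/mol.

In a conductor-like polarizable continuum model of toluene, -38.0 kcal/mol is computed as the reaction energy of the tert-butyl member, -35.0 kcal/mol as that of the trimethylsilyl member; the tert-butyl member's reaction energy is the lower of the two, by 3.0 kcal/mol.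

The difference, the trimethylsilyl member's reaction energy less the tert-butyl member's, is itself a reaction energy: that of a formal exchange, the trimethylsilyl member's reaction run forwards and the tert-butyl member's run backwards.

Putting the conductor-like model of toluene in place of the gas phase shifts the tert-butyl member's reaction energy by +1.2 kcal/mol and the trimethylsilyl member's by +1.2 kcal/mol; the difference is +3.0 kcal/mol both times: unchanged to the tenth.

For 533 pairs from 315 reactions of the class, one reaction energy shifts by 1.1 kcal/mol and a pair's difference by 0.3 kcal/mol (median sizes); in eight pairs out of ten the difference changes by 0.5 kcal/mol at most; 414 pairs can be ranked in the gas phase, and in the conductor-like model of toluene the ranking is unchanged in 395, reversed in none and lost, as too close, in 19; this pair was itself counted.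

Given a further pair from this class, take the difference as it stands in the gas phase and use that value in the conductor-like model of toluene: eight pairs out of ten stay within 0.5 kcal/mol; the ranking is kept in 395 of 414 ranked pairs; single reaction energies are shifted at least twice as much, 1.1 kcal/mol against 0.3 kcal/mol in the median; agreement between the two settings is counted; the accuracy of the continuum model is a separate matter.

The rule holds exactly here: the difference is the same to the tenth at both settings; and the tert-butyl member keeps the lower reaction energy from the gas phase to the conductor-like model of toluene.

How often such an estimate holds was counted on some computed cases of the class; for further cases it may hold less often.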